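By what path does the step `C[N:9]=[C:4]=NCc1ccccc1.C[C:2](=[O:3])[OH:5]>>C[NH:9]/[C:4](=N/Cc1ccccc1)[O:3][C:2](C)=[O:5]` run, how high is its barrier, and in what sequence do its bonds change?

N9 carries a methyl group and is double-bonded to the central carbon C4. The other nitrogen on C4 carries a benzyl group. In the acid, C2 bears a methyl group, the carbonyl oxygen O3 and the hydroxyl oxygen O5, and H5 sits on O5. As drawn, from left to right, this step is an addition of a carboxylic acid to a carbodiimide over a ring of six, giving the O-acylisourea. As drawn, the new bonds N9-H5 and C4-O3 form, and O5-H5 breaks. The drawing also shows that C2-O5 rises to a double bond, O3-C2 drops to a single bond and N9-C4 drops to a single bond.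

From the structures the forecaster reasoned that H5 would pass to N9 and that O3 would attack C4. The forecaster thought that C4 would be strongly electrophilic and that N9 would be basic enough to accept the proton. The forecaster expected such a cyclic transition state to be low in energy. The remaining cost should be mainly the rehybridization of O3 and the bending of the cumulene at C4. The forecaster reasoned that proton transfer would be the easier motion, so N9-H5 should change before C4-O3. The forecaster expected the transition state to be central, with both new bonds partly made. The forecaster expected a single concerted stage with no hidden intermediate.

Charges are IAO charges and bond orders are Wiberg bond orders in the IAO basis. Barriers are counted from the complex of the two partners; unless something else is named they are given in electronic energy, in the gas phase, at B3LYP-D3(BJ)/def2-SVP.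

Along the path, the bonds to read are N9-H5, C4-O3 and O5-H5. 25% into the stretch of the path in which the bonds change, the electronic energy at B3LYP-D3(BJ)/def2-SVP in the gas phase stands at 13.7 kcal/mol above the complex of the two partners; N9-H5 is 1.35 Å long (bond order 0.36), C4-O3 is 2.17 Å long (0.14), O5-H5 is 1.14 Å long (0.50).

Where does the transition state lie? The transition state comes at 32% of the stretch of the path in which the bonds change. The blind forecast that the transition state would be central holds: the three forming and breaking bonds have made 49% of their change in bond order at the transition state, on average: by that measure (under 40% early, over 60% late) it is central; where it lies on the way, in per cent of the stretch, is another measure.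

How high is the saddle point? The calculation gives a barrier of 18.0 kcal/mol in electronic energy above the complex of the two partners at ωB97M-V/def2-TZVP//B3LYP-D3(BJ)/def2-SVP in the gas phase. The path's own profile has a barrier of 15.6 kcal/mol in electronic energy above the complex of the two partners at B3LYP-D3(BJ)/def2-SVP in the gas phase. The blind forecast of 12.0 kcal/mol for the barrier in electronic energy above the complex of the two partners at B3LYP-D3(BJ)/def2-SVP in the gas phase lies 3.6 kcal/mol under the calculated value.

Do the bonds change together or one after the other? The blind forecast that N9-H5 would change before C4-O3 along the path holds: along the path C4-O3 lags behind N9-H5. Along the path O5-H5 and N9-H5 change together. Along the path C4-O3 lags behind O5-H5.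

As for the shape of the path, the blind forecast that the path would run in one stage holds: the path runs in one stage.

The next point to read is again at C4-O3 and O5-H5. 52% into the stretch of the path in which the bonds change, the electronic energy at B3LYP-D3(BJ)/def2-SVP in the gas phase stands at 12.4 kcal/mol above the complex of the two partners; N9-H5 is 1.05 Å long (bond order 0.73), C4-O3 is 1.82 Å long (0.49), O5-H5 is 1.59 Å long (0.15). The point at 52% of that stretch is not the path's end: its energy stands 19.2 kcal/mol above the minimum at the product end of the path. The step has a -6.8 kcal/mol reaction energy in electronic energy between the minima at the two ends of the path at B3LYP-D3(BJ)/def2-SVP in the gas phase.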